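In `[H]/N=[C:5]1/[N:8]=[CH:3]C[C:4]1=C>>C=[C:4]1C[CH:3]1[N:8]=[C:5]=N` the bond to be made is C4-C3 and the bond to be broken is C5-C4. Sorted by what happens to the bonds, this step stands with steps that start from one molecule, from two public data sets, recomputed at one level, in which likewise a carbon-carbon bond forms, a carbon-carbon bond breaks, a carbon-nitrogen single bond becomes a double bond and a carbon-nitrogen double bond becomes a single bond. In the steps of one class the same bonds change and the same ones share an atom; the members have at most 10 non-hydrogen atoms.

The reactant is one neutral molecule, a five-membered ring that runs C5, N8, C3, an unlabelled methylene carbon, C4 and back to C5. N8 is the ring nitrogen, bonded to C5 by a single bond and to C3 by a double bond. C3 bears one hydrogen besides N8 and the methylene carbon. C4, bonded to that methylene carbon and to C5, bears an exocyclic methylene group through a double bond. C5 bears an exocyclic imine nitrogen through a double bond, and that nitrogen carries one hydrogen. Beside the carbon-carbon pair, the two ring bonds to N8 change: C5-N8 rises to a double bond and C3-N8 drops to a single bond. At the saddle point the reacting atoms C3, C4, C5 and N8 form a ring of four atoms. New in the product is a three-membered ring of C3, C4 and the methylene carbon, a methylenecyclopropane. C3 on that ring now bears N8 as its substituent, and C4 now bears C3 in place of C5. C5 now bears two double bonds, one to N8 and one to the nitrogen with its hydrogen, a carbodiimide unit.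

One level throughout, B3LYP-D3(BJ)/def2-SVP, geometries and harmonic frequencies included; 298.15 K, an ideal gas at 1 atm; in this class one molecule passes through the saddle point; each barrier is taken from the minimum at the reactant end of the path. A free energy of activation holds more than the electronic barrier: the changes in zero-point energy and thermal enthalpy, and the entropy change times minus the temperature. The electronic barrier of this step, 86.2 kcal/mol, becomes 83.0 kcal/mol in free energy: the correction amounts to -3.2 kcal/mol. One molecule keeps its translation and nearly all its rotation: the entropy term alone comes to -0.3 kcal/mol. 139 of this class's steps give a median correction of -2.2 kcal/mol; their middle four fifths span -4.0 kcal/mol to -0.6 kcal/mol; the step told here lies inside that range. The rule to carry over: electronic barrier less 2.2 kcal/mol gives the barrier in free energy, within 1.8 kcal/mol for at least four in five counted steps. For this step the median correction gives 84.0 kcal/mol, the computed barrier 83.0 kcal/mol: a gap of 1.0 kcal/mol, inside the margin.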